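Notes on a pair of reactions, one group apart. Drawn out, the pentafluorophenyl member is `[CH:6]#[N+:7][NH-:1].Fc1c(F)c(F)c([C:5]#[CH:9])c(F)c1F>>Fc1c(F)c(F)c(-[c:5]2[cH:6][n:7][nH:1][cH:9]2)c(F)c1F`. The partner `[CH:6]#[N+:7][NH-:1]` is the same in both members: a chain of C6, N7 and N1, with a hydrogen on each end atom, the formal plus charge on N7 and the formal minus charge on N1. The other partner is a terminal alkyne, `[CH:9]#[C:5]c1c(F)c(F)c(F)c(F)c1F` in one member and `[CH:9]#[C:5]c1ccccc1F` in the other. C9 carries the hydrogen and C5 carries the aryl ring. So the varied group sits directly on C5, an atom that gains a bond. The pentafluorophenyl ring has fluorine on all five free ring carbons. The 2-fluorophenyl ring has one fluorine, on a carbon next to the one bonded to C5. Two bonds form, C6-C5 and N1-C9, and the atoms C5, C6, N7, N1 and C9 end up in a ring of five atoms: `Fc1c(F)c(F)c(-c2cn[nH]c2)c(F)c1F` and `Fc1ccccc1-c1cn[nH]c1`.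

From these structures the forecaster reasoned that the filled orbital of the three-atom partner would feed into the empty orbital of the alkyne. Fluorines on the aryl ring should pull electron density away and lower that empty orbital. The forecaster expected five fluorines to do this much more strongly than one. The forecaster concluded that the pentafluorophenyl member would have the lower barrier, and it guessed a figure for the gap.

Unless something else is named, barriers are counted from the separated molecules and given in electronic energy, in the gas phase, at ωB97M-V/def2-TZVP//B3LYP-D3(BJ)/def2-SVP. The blind forecast that the pentafluorophenyl member would have the lower barrier holds: the barrier in electronic energy above the separated molecules at ωB97M-V/def2-TZVP//B3LYP-D3(BJ)/def2-SVP in the gas phase for the 2-fluorophenyl member, 9.4 kcal/mol, is higher than that for the pentafluorophenyl member, 8.0 kcal/mol. On the size of the gap, the blind forecast of 2.0 kcal/mol for the gap by which the pentafluorophenyl member would lie below the other, both barriers taken in electronic energy above the separated molecules at ωB97M-V/def2-TZVP//B3LYP-D3(BJ)/def2-SVP in the gas phase, came out 0.6 kcal/mol too large, which counts as a hit. In the calculation, the barrier in electronic energy above the separated molecules at ωB97M-V/def2-TZVP//B3LYP-D3(BJ)/def2-SVP in the gas phase of the 2-fluorophenyl member lies 1.4 kcal/mol above that of the pentafluorophenyl member.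

Now the transition states. In each member the reacting atoms form a ring of five atoms. The aryl ring stands on C5. The bond to look at now is C6-C5. C6-C5 at the transition state of the 2-fluorophenyl member, 2.37 Å, is shorter than that bond at the transition state of the pentafluorophenyl member, 2.41 Å. Then the pair of forming bonds in each structure: the saddle point of the pentafluorophenyl member shows lengths of 2.41 Å for C6-C5 and 2.30 Å for N1-C9 at the transition state of the pentafluorophenyl member, and that of the 2-fluorophenyl member shows lengths of 2.37 Å for C6-C5 and 2.32 Å for N1-C9 at the transition state of the 2-fluorophenyl member.

For progress along the path I need a definition: by bond order is meant the Wiberg bond order in the IAO basis, at B3LYP-D3(BJ)/def2-SVP. The two members are about the same in the N1-C9 distance, the share of its change in bond order that C6-C5 has made and the share of its change in bond order that N1-C9 has made, all at the transition state. Within each member, at the transition state of the pentafluorophenyl member, N1-C9 and C6-C5 are about equally far along, and at the transition state of the 2-fluorophenyl member, N1-C9 and C6-C5 are about equally far along. The transition state is early in both members.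

As for where the step ends, the reaction energy in electronic energy between the separate, relaxed molecules of the two sides at ωB97M-V/def2-TZVP//B3LYP-D3(BJ)/def2-SVP in the gas phase for the 2-fluorophenyl member, -111.9 kcal/mol, is higher than that for the pentafluorophenyl member, -113.3 kcal/mol. Last, the barriers at the geometry's own level: the barrier in electronic energy above the separated molecules at B3LYP-D3(BJ)/def2-SVP in the gas phase for the 2-fluorophenyl member, 6.8 kcal/mol, is higher than that for the pentafluorophenyl member, 5.2 kcal/mol.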